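Bonds to track in `CCCc1ccc(/[C:5]([N:3]=[N+:2]=[N-:7])=[N:1]\C)cc1>>CCCc1ccc(-[c:5]2[n:3][n:2][n:7][n:1]2C)cc1`: N1-N7 forms, and it is the one new bond. C5-N3 gains double-bond character. N1-C5, N2-N3 and N2-N7 are drawn double on the left and are ring bonds on the right. No bond breaks as drawn.

Reading the left side: C5 holds three things, namely the propyl-substituted benzene ring, N1 with its methyl group, and the azide chain running N3, N2, N7. That chain carries formal charges, plus on N2 and minus on N7, and the right side is drawn with none. Joining the chain's end, N7, to N1 closes a ring through C5, N3, N2, N7 and N1. The neighbours otherwise stay: C5 keeps N1, N3 and the benzene ring, and N3 keeps N2. The product ring has five atoms, one carbon and four nitrogens. The benzene ring, the propyl chain and the methyl group appear unchanged on both sides.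

As drawn, from left to right, this step is an azide-tetrazole ring closure.

The saddle point and the minima on both sides were optimised at B3LYP-D3(BJ)/def2-SVP in gas phase. Every other level in these notes is a single point on those geometries. What is open: how high is the barrier at each level, how large is the reaction energy at each, and how far does each barrier sit from the value at the geometry's own level?

For these notes, energies are given in electronic energy at B3LYP-D3(BJ)/def2-SVP in the gas phase, unless something else is named, and a barrier is counted from the reactant at its lowest located minimum. The step comes with a barrier of 13.0 kcal/mol in electronic energy above the reactant at its lowest located minimum at B3LYP-D3(BJ)/def2-SVP in the gas phase.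

I take the other levels one at a time, one functional after another. Barriers come before anything else. The opening single point yields a barrier of 12.1 kcal/mol in electronic energy above the reactant at its lowest located minimum at B3LYP/6-31G(d)//B3LYP-D3(BJ)/def2-SVP in the gas phase. Swapping in the next one brings a barrier of 13.8 kcal/mol in electronic energy above the reactant at its lowest located minimum at PBE0-D3(BJ)/def2-TZVP//B3LYP-D3(BJ)/def2-SVP in the gas phase. The third closes the list with a barrier of 14.1 kcal/mol in electronic energy above the reactant at its lowest located minimum at ωB97X-D/6-311+G(d,p)//B3LYP-D3(BJ)/def2-SVP in the gas phase.

Now the reaction energies, starting again from the geometry's own level. For the step as drawn, the list opens with a -18.2 kcal/mol reaction energy in electronic energy between the separate, relaxed molecules of the two sides at B3LYP-D3(BJ)/def2-SVP in the gas phase. Then comes a -20.6 kcal/mol reaction energy in electronic energy between the separate, relaxed molecules of the two sides at B3LYP/6-31G(d)//B3LYP-D3(BJ)/def2-SVP in the gas phase. Next stands a -22.9 kcal/mol reaction energy in electronic energy between the separate, relaxed molecules of the two sides at PBE0-D3(BJ)/def2-TZVP//B3LYP-D3(BJ)/def2-SVP in the gas phase. The list ends on a -22.8 kcal/mol reaction energy in electronic energy between the separate, relaxed molecules of the two sides at ωB97X-D/6-311+G(d,p)//B3LYP-D3(BJ)/def2-SVP in the gas phase.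

Last item for my notes: each barrier set against the one at the geometry's own level, in the same order as before. Taking them one at a time, going from B3LYP-D3(BJ)/def2-SVP to B3LYP/6-31G(d)//B3LYP-D3(BJ)/def2-SVP, in electronic energy in the gas phase, moves the barrier, counted from the reactant at its lowest located minimum, by 0.9 kcal/mol, which counts as about the same. For the second single point, going from B3LYP-D3(BJ)/def2-SVP to PBE0-D3(BJ)/def2-TZVP//B3LYP-D3(BJ)/def2-SVP, in electronic energy in the gas phase, moves the barrier, counted from the reactant at its lowest located minimum, by 0.8 kcal/mol, which counts as about the same. And for the third, going from B3LYP-D3(BJ)/def2-SVP to ωB97X-D/6-311+G(d,p)//B3LYP-D3(BJ)/def2-SVP, in electronic energy in the gas phase, raises the barrier, counted from the reactant at its lowest located minimum, by 1.2 kcal/mol.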